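I start with the drawing: `C[N-:7]/[O+]=[CH:2]\[CH2:4][NH2:9]>>C[N:7](O[CH:2]=[CH2:4])[NH2:9]`. On the left, N7 carries a methyl group and a formal negative charge. Its neighbour is an oxygen with a formal positive charge. That oxygen is double-bonded to C2, which carries one hydrogen. C2 is joined to C4, a methylene carbon. C4 carries the amino group, and N9 is the nitrogen of that group. On the right, N7 still carries its methyl group and its oxygen, and N9 is now bonded to it. The oxygen is singly bonded to C2, and C2 and C4 are joined by a double bond. Both formal charges are gone. So the amino group moves from C4 to N7. I write the changes down one by one. N7-N9 forms. N9-C4 breaks. C2-C4 rises to a double bond. That is one new bond and one lost bond, with N9 as the atom that changes partners.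

Now I turn to the calculation and fix its terms. The level is B3LYP-D3(BJ)/def2-SVP in the gas phase and the energies are given in electronic energy, unless something else is named; a barrier is counted from the minimum at the reactant end of the path. I also fix one word: by bond order is meant the Wiberg bond order in the IAO basis, by charge the IAO charge.

I follow the path from the reactant end. The path runs in one stage. Where does the transition state lie? The transition state comes at 37% of the stretch of the path in which the bonds change. Judged by how far the bond changes have come, the transition state is early. In the calculation the climb to it comes out as a barrier of 47.7 kcal/mol in electronic energy above the minimum at the reactant end of the path at B3LYP-D3(BJ)/def2-SVP in the gas phase. Beside it I place a barrier of 41.8 kcal/mol in electronic energy above the minimum at the reactant end of the path at ωB97M-V/def2-TZVP//B3LYP-D3(BJ)/def2-SVP in the gas phase.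

I go on along the path with my eye on N7-N9 and N9-C4: at 49% of the stretch of the path in which the bonds change the electronic energy at B3LYP-D3(BJ)/def2-SVP in the gas phase is 45.3 kcal/mol above the minimum at the reactant end of the path, with N7-N9 at 1.54 Å (bond order 0.89), N9-C4 at 1.62 Å (0.70). Do these two bonds change together or one after the other? Along the path N9-C4 lags behind N7-N9. At what point of the stretch does each one reach its midway mark? N7-N9 is half changed at 30% of the stretch of the path in which the bonds change, and N9-C4 is half changed at 60% of that stretch.

Now N9-C4 is the bond to watch, and I go on to the next point: at 96% of the stretch of the path in which the bonds change the electronic energy at B3LYP-D3(BJ)/def2-SVP in the gas phase is 9.0 kcal/mol above the minimum at the reactant end of the path, with N7-N9 at 1.42 Å (bond order 1.06), N9-C4 at 2.22 Å (0.10). The point at 96% of that stretch is not the path's end: its energy stands 29.8 kcal/mol above the minimum at the product end of the path. The calculation gives a -20.8 kcal/mol reaction energy in electronic energy between the minima at the two ends of the path at B3LYP-D3(BJ)/def2-SVP in the gas phase.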